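I start with the bonds, and `CCC(=O)[N-:7][N+:9](C)=[CH2:2].C[CH:3]=[CH2:8]>>CCC(=O)[N:7]1[N:9](C)[CH2:2][C@H:3](C)[CH2:8]1` names them. Two bonds form: C2-C3 and N7-C8. C2-N9 is drawn double and drops to a single bond. C3-C8 is drawn double and drops to a single bond.

I read the left side next. C2 and N7 are the ends of the dipole, and N9 stands in the middle. N7 carries the negative charge and the acyl group. N9 carries the positive charge and a methyl group. C2 is a methylene end. C3 and C8 are the alkene carbons: C3 bears the methyl group, and C8 is a methylene end. The right side carries no formal charges. Its ring has five atoms: N7, N9, C2, C3 and C8.

The step drawn here, read from left to right, is a 1,3-dipolar cycloaddition of an azomethine imine to an alkene.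

I have one saddle point for this step, and its shape is exo. It and the minima on both sides were optimised at B3LYP-D3(BJ)/def2-SVP. Each other level is a single point on those geometries. So I have three questions. What does each level give for the barrier? What does each give for the reaction energy? How far does each barrier stand from the one at the geometry's own level?

I fix my terms now: unless the sentence names something else, read every energy as electronic energy at B3LYP-D3(BJ)/def2-SVP in the gas phase and every barrier as measured from the separated molecules. My reference barrier is an 8.5 kcal/mol barrier in electronic energy above the separated molecules at B3LYP-D3(BJ)/def2-SVP in the gas phase. I take the single points one by one and commit each to memory. The first comes out with a 17.0 kcal/mol barrier in electronic energy above the separated molecules at B3LYP/def2-SVP//B3LYP-D3(BJ)/def2-SVP in the gas phase. The second shows a 10.8 kcal/mol barrier in electronic energy above the separated molecules at M06-2X/6-31G(d)//B3LYP-D3(BJ)/def2-SVP in the gas phase. The third brings a 12.6 kcal/mol barrier in electronic energy above the separated molecules at ωB97X-D/6-311+G(d,p)//B3LYP-D3(BJ)/def2-SVP in the gas phase.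

Now I turn to the two ends of the path. My reference here is a reaction energy of -46.2 kcal/mol in electronic energy between the separate, relaxed molecules of the two sides at B3LYP-D3(BJ)/def2-SVP in the gas phase. I keep the same sequence of levels. The first single point carries a reaction energy of -38.8 kcal/mol in electronic energy between the separate, relaxed molecules of the two sides at B3LYP/def2-SVP//B3LYP-D3(BJ)/def2-SVP in the gas phase. The second has a reaction energy of -52.5 kcal/mol in electronic energy between the separate, relaxed molecules of the two sides at M06-2X/6-31G(d)//B3LYP-D3(BJ)/def2-SVP in the gas phase. The third comes to a reaction energy of -49.2 kcal/mol in electronic energy between the separate, relaxed molecules of the two sides at ωB97X-D/6-311+G(d,p)//B3LYP-D3(BJ)/def2-SVP in the gas phase.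

That leaves my last question, and I go back to the barriers. I set each one against my reference, in the same sequence. Set against B3LYP-D3(BJ)/def2-SVP, B3LYP/def2-SVP//B3LYP-D3(BJ)/def2-SVP raises the barrier, counted from the separated molecules, by 8.5 kcal/mol; both barriers are in electronic energy in the gas phase. Then the second single point: set against B3LYP-D3(BJ)/def2-SVP, M06-2X/6-31G(d)//B3LYP-D3(BJ)/def2-SVP raises the barrier, counted from the separated molecules, by 2.3 kcal/mol; both barriers are in electronic energy in the gas phase. Then the third: set against B3LYP-D3(BJ)/def2-SVP, ωB97X-D/6-311+G(d,p)//B3LYP-D3(BJ)/def2-SVP raises the barrier, counted from the separated molecules, by 4.1 kcal/mol; both barriers are in electronic energy in the gas phase.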